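Take the step as drawn and read off what sits on the atoms that react: `C[Si](C)(C)C[C:1]#[N+:8][N-:7]/[CH:4]=[N:3]/C>>C[Si](C)(C)C[c:1]1[n:3](C)[cH:4][n:7][n:8]1`. As drawn, from left to right, this step is a ring closure of an N-imidoyl nitrile imine to a 4H-1,2,4-triazole. What do you find at the two ends of the open chain on the left? C1 carries a trimethylsilylmethyl group, with the silicon on the methylene carbon attached to C1, and at the other end N3 carries a methyl group. Between those ends the chain runs from C1 through N8 and N7 to C4, and C4 carries a hydrogen. C1 and N8 share a triple bond, C4 and N3 share a double bond, N8 bears a formal plus charge and N7 a formal minus charge. And on the right? The product is a molecule with a five-membered ring of three nitrogens and two carbons, and it bears no formal charges. Which bond is new? C1-N3 forms and closes the ring, joining the carbon with the trimethylsilylmethyl group to the nitrogen with the methyl group. Which bond is gone? None breaks. What changes among the bonds already there? C1-N8 drops to a double bond, C4-N3 drops to a single bond, and N7-C4 rises to a double bond. A reaction energy here is the product side's energy less the reactant side's, taken between the reactant and the product, each at its lowest located minimum; the level is B3LYP-D3(BJ)/def2-SVP in the gas phase, for geometries and harmonic frequencies too; throughout this class one molecule becomes another. The electronic reaction energy of this step, -49.4 kcal/mol, becomes -47.4 kcal/mol with zero-point energy: the correction amounts to +2.0 kcal/mol. Every vibration keeps some energy even at absolute zero, its zero-point energy, and the correction is the change of that energy; no molecule is gained or lost here, so the correction reflects stiffer or softer vibrations, not more or fewer of them. Leaving the class aside and counting all 17,607 computed steps in which one molecule becomes another, none larger than 26 non-hydrogen atoms, the median correction is 0.0 kcal/mol, four in five from -0.9 kcal/mol to +1.9 kcal/mol; so the rule by the count of molecules reads, for a step of no known class: its electronic reaction energy unchanged, with 1.9 kcal/mol as the margin. For the 65 steps counted in this class alone the correction has a median of +2.4 kcal/mol and spans +2.1 kcal/mol to +2.7 kcal/mol in four cases of five; this step's own correction lies under that range. The class's rule gives a further step's reaction energy with zero-point energy as its electronic reaction energy plus 2.4 kcal/mol, and its margin is 0.3 kcal/mol, and at least four in five of the counted corrections lie that near the median; the margins told here describe the correction's spread, not the reaction energy's accuracy. On this step the rule by the count of molecules adds nothing: -49.4 kcal/mol against -47.4 kcal/mol computed, 2.0 kcal/mol apart, outside the count's margin of 1.9 kcal/mol. Worked with the class's median, -49.4 kcal/mol plus 2.4 kcal/mol comes to -47.0 kcal/mol, which lies 0.4 kcal/mol from the computed -47.4 kcal/mol, outside the class's margin of 0.3 kcal/mol; of the two the class's rule lands nearer. On the same geometries the more reliable ωB97M-V/def2-TZVP gives this step an electronic reaction energy of -57.2 kcal/mol.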